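When `[CH2:2]=[CH:8][C@H:7]([O:5][C:6]#[N:1])c1cccc(F)c1` rearranges, what separates the path to the E-alkene from the path to the Z-alkene at their transition states, and how high is each barrier?

The answer starts from the reactant. C7 carries the fluorophenyl ring, one hydrogen, the vinyl group C8-C2 and the oxygen O5. O5 carries the cyano group, in which C6 is joined to N1 by a triple bond. Counting along the chain from N1 through C6, O5, C7 and C8 to C2 gives six atoms. N1 and C2 are the two ends of that chain, and a bond between them closes a ring. At the transition state of each path the reacting atoms form a ring of six atoms, and the fluorine and the ring carbons of the arene stand outside it.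

Both paths make and break the same bonds. N1-C2 forms and O5-C7 breaks. C6-O5 rises to a double bond, C7-C8 rises to a double bond, C8-C2 drops to a single bond and N1-C6 drops to a double bond. C6 stays between N1 and O5 from start to finish, and O5 ends as the terminal oxygen of the isocyanate group. The stereocentre at C7 is lost, and C7 ends as a doubly bound carbon that carries the arene.

Written out, the two paths are `Fc1cccc([C@H:7]([CH:8]=[CH2:2])[O:5][C:6]#[N:1])c1>>Fc1cccc(/[CH:7]=[CH:8]/[CH2:2][N:1]=[C:6]=[O:5])c1` for the E-alkene and `Fc1cccc([C@H:7]([CH:8]=[CH2:2])[O:5][C:6]#[N:1])c1>>Fc1cccc(/[CH:7]=[CH:8]\[CH2:2][N:1]=[C:6]=[O:5])c1` for the Z-alkene. Their products, `[O:5]=[C:6]=[N:1][CH2:2]/[CH:8]=[CH:7]/c1cccc(F)c1` and `[O:5]=[C:6]=[N:1][CH2:2]/[CH:8]=[CH:7]\c1cccc(F)c1`, differ in one thing, the E or Z geometry of the C7-C8 double bond. The fork is therefore one of alkene geometry, with the list of bonds shared.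

Three questions are open. How far have N1-C2 and O5-C7 come at each transition state? How high is each barrier? And what differs between the two transition states?

The bond orders are of Wiberg's kind, in the IAO basis and the charges are IAO charges, at B3LYP-D3(BJ)/def2-SVP. Take the E-alkene path. Its optimised saddle point has N1-C2 at 2.67 Å and O5-C7 at 1.99 Å at the E-alkene transition state. O5-C7 is further along than N1-C2 at the E-alkene transition state. The Z-alkene path is built from the same atoms, and its computed structure has N1-C2 at 2.56 Å and O5-C7 at 2.04 Å at the Z-alkene transition state. At the Z-alkene transition state, N1-C2 is less advanced than O5-C7. Placed on the way from reactant to product, the transition state is early in both paths.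

With the geometries in hand, the question of height comes next. Energies are given in electronic energy at ωB97M-V/def2-TZVP//B3LYP-D3(BJ)/def2-SVP in the gas phase, unless something else is named, and a barrier is counted from the reactant at its lowest located minimum. Setting the two paths side by side, from the Z-alkene path to the E-alkene path the barrier in electronic energy above the reactant at its lowest located minimum at ωB97M-V/def2-TZVP//B3LYP-D3(BJ)/def2-SVP in the gas phase goes down by 3.2 kcal/mol, from 18.4 kcal/mol to 15.2 kcal/mol. As for the two rival routes, the E-alkene path is favoured over the Z-alkene path, of the paths computed. How do the two products stand against the reactant? The reaction energy in electronic energy between the separate, relaxed molecules of the two sides at ωB97M-V/def2-TZVP//B3LYP-D3(BJ)/def2-SVP in the gas phase on the Z-alkene path, -27.4 kcal/mol, is higher than that on the E-alkene path, -29.1 kcal/mol.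

Back at the transition states, the atoms of the changing bonds can be compared by charge: the two paths are about the same in the charge on N1, the charge on O5, the charge on C7 and the charge on C2, all at the transition state. The geometry is where the comparison continues. For the breaking bond, O5-C7 at the Z-alkene transition state, 2.04 Å, is longer than that bond at the E-alkene transition state, 1.99 Å. For the forming bond, N1-C2 at the Z-alkene transition state, 2.56 Å, is shorter than that bond at the E-alkene transition state, 2.67 Å.

Does the barrier go along with the N1-C2 distance at the transition state?

In this pair the lower barrier in electronic energy above the reactant at its lowest located minimum at ωB97M-V/def2-TZVP//B3LYP-D3(BJ)/def2-SVP in the gas phase goes with the longer N1-C2 distance at the transition state.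

Last comes the barrier at the level of the geometries. The barrier in electronic energy above the reactant at its lowest located minimum at B3LYP-D3(BJ)/def2-SVP in the gas phase on the Z-alkene path, 12.3 kcal/mol, is higher than that on the E-alkene path, 9.6 kcal/mol.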